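`Cc1c([C:6](C)=[O:1])cc2cccn2c1C(=O)c1ccc(Cl)cc1.[FeH2:3]<-1<-2(<-[NH:7](CC[P]1(C)C)CC[P:4]2(C)C)<-[C-]#[O+]`

Start at the metal, with hydrides H3a and H3b both bonded to Fe3. `Cc1c([C:6](C)=[O:1])cc2cccn2c1C(=O)c1ccc(Cl)cc1.[FeH2:3]<-1<-2(<-[NH:7](CC[P]1(C)C)CC[P:4]2(C)C)<-[C-]#[O+]>>Cc1c([C@@H:6](C)[O-:1])cc2cccn2c1C(=O)c1ccc(Cl)cc1.[FeH+:3]<-1<-2(<-[C-]#[O+])<-[P:4](C)(CC[NH:7]1CC[P]2(C)C)C`. The ligands on Fe3 at the start include carbon monoxide and an amine pincer with two dimethylphosphino arms. The partner is an indolizine with an acetyl group, whose carbonyl is C6-O1, beside a ring methyl, and it also carries a chlorobenzoyl group on the ring. The two molecules make up a single complex at the start. The source of coordinates and energies is the neural network potential OrbMol v2. The complex was taken as a singlet throughout. In kind, the step is a hydride transfer from iron to a carbonyl carbon, which gives an ion pair. As drawn, C6-H3a forms, and Fe3-H3a breaks. The step ends at an ion pair, in which O1 is held by H7 on N7. It is not drawn, but at the end H3a is still held by Fe3 as well.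

The forecaster saw the drawing, the kind of step, the method and a note on the starting form, and no number. It read H3a and H3b as lying opposite each other on iron, each weakening the other's bond, and with carbon monoxide as the only real acceptor against strong phosphine donors, it took H3a to be very hydridic and ready to leave. It placed N7-H7 to hold O1, guiding the ketone in from outside the metal's coordination sphere and easing the cost of separating the charges as the alkoxide developed. It judged this ketone a poorer partner than a simple aryl ketone, with the electron-rich, nitrogen-bearing ring dulling C6 and the neighbouring methyl crowding and twisting the acetyl group, while the aroyl group withdrew only a little. For the product it pictured an iron cation held to a secondary alkoxide through N7-H7, with H3b opposite the vacated site partly making up for the loss, and short-range attraction paying for most of the charge separation in the gas phase. From a low barrier and a mildly uphill step it concluded that the saddle point sat early to central, with Fe3-H3a stretched only a little and the forming bond from C6 to H3a still long.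

Now the calculation. At the transition state Fe3-H3a stands at 1.67 Å, and at the saddle point C6-H3a stands at 1.65 Å. The forecast of 1.70 Å for Fe3-H3a at the saddle point was 0.03 Å too long, and the guess for C6-H3a in the transition structure, 1.68 Å, was 0.03 Å too long. O1···H7 comes to 1.72 Å at the saddle, and at the saddle point N7-H7 reads 1.03 Å. O1-C6 is 1.25 Å in the transition state. At the transition state Fe3-H3b measures 1.53 Å, and Fe3-N7 is 2.06 Å in the transition structure. Fe3-P4 is 2.20 Å at the transition state. No bond lengths are given for the start and the end, as too few were checked.

OrbMol v2 aims to copy ωB97M-V/def2-TZVPD, and a small network trained at this level on similar steps corrected the electronic energies. Electronic energies hold no zero-point energy, and a hydrogen moves in this step. Counting starts at the starting form, with gas-phase electronic energy. The step climbs to a saddle point 6.8 kcal/mol above the start. Only one starting conformer and arrangement of the partners was followed. The forecast of 12.0 kcal/mol for the barrier was 5.2 kcal/mol too high. The second minimum sits 1.8 kcal/mol above the first, which leaves 5.0 kcal/mol for the reverse step. The guess for end minus start, 4.0 kcal/mol, ended up 2.2 kcal/mol too high.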